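Start with what is drawn. One partner, `N=[C:4]=[NH:5]`, is a chain of three heavy atoms: the carbon C4 sits between two nitrogens and is doubly bonded to each, and each nitrogen carries one hydrogen. N5 is one of those nitrogens. The other partner, `[NH2:6][CH:9]=[O:7]`, is an amide: the carbon C9 bears a hydrogen, the carbonyl oxygen O7 and the amino nitrogen N6, and H6 is one of the hydrogens on N6. In the product `[H]/[N:6]=[CH:9]\[O:7]/[C:4]([NH2:5])=N\[H]` the oxygen links C9 and C4, and the hydrogen has changed owner.

The bookkeeping is short. C4-O7 forms and N5-H6 forms, while N6-H6 breaks. C9-N6 rises to a double bond, C9-O7 drops to a single bond, and C4-N5 drops to a single bond. The atoms O7, C9, N6, H6, N5 and C4 make up the ring of six atoms at the transition state.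

What would one make of this from the drawings alone? The forecaster reasoned that C4 should be a good target for attack, since both neighbouring nitrogens would pull electron density away from it. It thought that the amide oxygen should be a fair nucleophile, because the nitrogen lone pair would push density toward it. The forecaster argued that the six-membered arrangement would let the hydrogen travel easily, and that this would keep the cost down. Against that, it reasoned that turning the carbonyl into a carbon-oxygen single bond would have its price. On timing, the forecaster pictured the oxygen reaching for the carbon at the outset, since the attack was thought to create the basic site on nitrogen that would then take up the hydrogen. It expected a transition state about midway through the bond changes. It also expected one continuous passage, which should not pause at a charged intermediate.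

Now to the calculation, with two conventions up front. For the energetics, energies are given in electronic energy at B3LYP-D3(BJ)/def2-SVP in the gas phase, unless something else is named, and a barrier is counted from the complex of the two partners. For the bonding, by bond order is meant the Wiberg bond order in the IAO basis, by charge the IAO charge.

The place to look at is the top of the hill, where the question is who owns H6 and how close O7 has come to C4: 35% into the stretch of the path in which the bonds change, the electronic energy at B3LYP-D3(BJ)/def2-SVP in the gas phase stands at 46.8 kcal/mol above the complex of the two partners; N5-H6 is 1.19 Å long (bond order 0.56), C4-O7 is 2.19 Å long (0.20), N6-H6 is 1.46 Å long (0.29). The climb to that point stands as a barrier of 46.8 kcal/mol in electronic energy above the complex of the two partners at B3LYP-D3(BJ)/def2-SVP in the gas phase. A single-point check on the same geometry returns a barrier of 49.0 kcal/mol in electronic energy above the complex of the two partners at ωB97M-V/def2-TZVP//B3LYP-D3(BJ)/def2-SVP in the gas phase. On the height, the blind forecast of 24.0 kcal/mol for the barrier in electronic energy above the complex of the two partners at B3LYP-D3(BJ)/def2-SVP in the gas phase lies 22.8 kcal/mol under the calculated value.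

Which of the two new bonds is made ahead of the other? The blind forecast that C4-O7 would change before N5-H6 along the path does not hold: along the path C4-O7 lags behind N5-H6. The bond that is given up can be set against the carbon-oxygen bond as well: along the path C4-O7 lags behind N6-H6.

Where on the way does the top lie? Regarding its position, the blind forecast that the transition state would be central holds: judged by how far the bond changes have come, the transition state is central.

What remains is the product end, where the thing to check is the new link between oxygen and carbon and the distance of H6 from its old nitrogen: 99% into the stretch of the path in which the bonds change, the electronic energy at B3LYP-D3(BJ)/def2-SVP in the gas phase stands at 17.5 kcal/mol above the complex of the two partners; N5-H6 is 1.01 Å long (bond order 0.87), C4-O7 is 1.51 Å long (0.85), N6-H6 is 2.04 Å long (0.02).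

Does the route between these two points contain a pause? As for the shape of the path, the blind forecast that the path would run in one stage holds: the path runs in one stage.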